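`C/N=C1\[O:8][C@H:7]2C[C@@H:4]12`

Look with me at the bonds that have to be made and broken. C4-H7 forms. C7-H7 breaks, and C7-C4 breaks as well. Written out with its labels, the step is `C/N=C1\[O:8][C@H:7]2C[C@@H:4]12>>C/N=C1\[O+:8]=[C-:7]C[CH2:4]1`.

What do you start from? The reactant `C/N=C1\[O:8][C@H:7]2C[C@@H:4]12` is drawn as two fused rings that share the bond C7-C4. O8 is bonded to C7, and C7 carries H7. On the other side O8 is bonded to the carbon that bears the methylimine group, and that carbon is bonded to C4. An unlabelled methylene group bridges C7 and C4.

What is left when the step is over? In the product `C/N=C1\[O+:8]=[C-:7]C[CH2:4]1` the former H7 stands on C4, and a single ring remains. Count its atoms in the drawing and you find five. The bond O8-C7 rises to a double bond, with a positive formal charge drawn on O8 and a negative one on C7. C7 has given up its hydrogen and keeps two neighbours, O8 and the methylene carbon.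

Which atoms take part at the saddle point? H7 moves between two carbons that are themselves bonded in the reactant, so C4, H7 and C7 form a three-membered ring of reacting atoms there. O8-C7 lies outside that ring.

The saddle point and the minima on both sides of it were optimised at B3LYP-D3(BJ)/def2-SVP. Every other level you will meet below is a single point on those geometries. Before any energy, fix the convention: unless something else is named, an energy here is an electronic energy at B3LYP-D3(BJ)/def2-SVP in the gas phase, and a barrier is counted from the minimum at the reactant end of the path.

Now the open questions. What happens to the barrier of this hydrogen shift when you go from the level of the geometries to each of the others? And how high is the barrier at each of them?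

Take the shifts in turn, starting with the level whose name stands closest to that of the geometries. Set against B3LYP-D3(BJ)/def2-SVP, B3LYP/def2-SVP//B3LYP-D3(BJ)/def2-SVP moves the barrier, counted from the minimum at the reactant end of the path, by 0.6 kcal/mol, which counts as about the same, both in electronic energy in the gas phase. Then go to the two levels with the other basis set. Set against B3LYP-D3(BJ)/def2-SVP, M06-2X/def2-TZVP//B3LYP-D3(BJ)/def2-SVP raises the barrier, counted from the minimum at the reactant end of the path, by 1.4 kcal/mol, both in electronic energy in the gas phase. One level remains. Set against B3LYP-D3(BJ)/def2-SVP, ωB97M-V/def2-TZVP//B3LYP-D3(BJ)/def2-SVP moves the barrier, counted from the minimum at the reactant end of the path, by 0.7 kcal/mol, which counts as about the same, both in electronic energy in the gas phase.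

And the barriers themselves? In the same order of levels, the barrier in electronic energy above the minimum at the reactant end of the path in the gas phase, always with the saddle point and the minima on both sides as optimised at B3LYP-D3(BJ)/def2-SVP, comes to 56.2 kcal/mol at B3LYP-D3(BJ)/def2-SVP, 56.8 kcal/mol at B3LYP/def2-SVP, 57.6 kcal/mol at M06-2X/def2-TZVP and 55.5 kcal/mol at ωB97M-V/def2-TZVP.

How does the product end compare in energy with the reactant end? At the level of the geometries the calculation finds a 10.5 kcal/mol reaction energy in electronic energy between the minima at the two ends of the path at B3LYP-D3(BJ)/def2-SVP in the gas phase. Next comes an 11.3 kcal/mol reaction energy in electronic energy between the minima at the two ends of the path at B3LYP/def2-SVP//B3LYP-D3(BJ)/def2-SVP in the gas phase. The third level yields a 14.1 kcal/mol reaction energy in electronic energy between the minima at the two ends of the path at M06-2X/def2-TZVP//B3LYP-D3(BJ)/def2-SVP in the gas phase. For the fourth you get a 10.8 kcal/mol reaction energy in electronic energy between the minima at the two ends of the path at ωB97M-V/def2-TZVP//B3LYP-D3(BJ)/def2-SVP in the gas phase.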